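On the board you have `c1cc(/[CH:8]=[CH:5]/[CH2:6][B:7]2OCCO2)ccn1>>c1cc([C@@H:8]([CH:5]=[CH2:6])[B:7]2OCCO2)ccn1`: a pyridine ring sits on C8 at one end of a three-carbon chain, and a boron-containing ring sits on C6 at the other end. As drawn, from left to right, this step is a 1,3-borotropic shift of an allylboron compound. What is the reactant, atom by atom? C8 carries one hydrogen and the pyridine ring, joined through the ring carbon opposite the nitrogen. C5 carries one hydrogen and stands between C8 and C6, with a double bond to C8 and a single bond to C6. The double bond is drawn trans: the pyridine ring and C6 lie on opposite sides of it. C6 is a methylene carbon bonded to B7. What else does B7 bear? Two oxygen atoms, and these belong to a ring of five atoms: the boron, the two oxygens and the two carbons that link them. Neither molecule carries a formal charge. Which bonds change? B7-C8 forms and B7-C6 breaks. C6-C5 rises to a double bond, and C5-C8 drops to a single bond, in the same step. What do you have on the right? C8 now bears four different groups: a hydrogen, the pyridine ring, B7 and C5. The new double bond makes a vinyl group on C8, with C6 as its methylene end, and the drawing gives C8 one defined configuration. Both barriers are electronic energies in the gas phase, counted from the reactant at its lowest located minimum, on geometries from B3LYP-D3(BJ)/def2-SVP. At B3LYP/def2-SVP this step's barrier is 44.1 kcal/mol, at B3LYP-D3(BJ)/def2-SVP 41.7 kcal/mol: a move by -2.4 kcal/mol. Over 87 steps of the class, computed alike, that change has a median of -2.5 kcal/mol; its middle eight tenths run from -3.1 kcal/mol to -1.6 kcal/mol: this step lies inside that span. Add the class's median to a barrier at B3LYP/def2-SVP: in eight of ten or more of these steps the sum lay within 0.9 kcal/mol of the barrier at B3LYP-D3(BJ)/def2-SVP; on a next step of the class allow for as much. On this step itself 44.1 kcal/mol with the median added gives 41.6 kcal/mol, 0.1 kcal/mol from the 41.7 kcal/mol at B3LYP-D3(BJ)/def2-SVP: within that allowance; taken as it is, the barrier at B3LYP/def2-SVP misses that at B3LYP-D3(BJ)/def2-SVP by 2.4 kcal/mol; this step is itself among the 87 steps counted.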